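Question: which bonds have to be made and broken in `Fc1ccc([C:4]#[CH:6])cc1.C[BH:3]C>>C[B:3](C)[C:4](c1ccc(F)cc1)=[CH2:6]`, and what sits at the reacting atoms?

C4-B3 and C6-H3 have to be made, and B3-H3 has to be broken. The step drawn here, read from left to right, is a hydroboration of an alkyne by a free monomeric borane, boron and hydrogen adding to one side over four centres.

On the left, one molecule is a terminal alkyne with a triple bond between C4 and C6. C4 carries a benzene ring, and the ring has a fluorine atom para to that carbon. C6 carries one hydrogen atom. The other molecule is dimethylborane, in which B3 holds two methyl groups and H3, three bonds in all. The right side is one molecule, a vinylborane in which C4-C6 is a double bond. C4 bears the dimethylboryl group and the fluorinated ring, both on the same alkene carbon. The boron atom in this product has three bonds, to C4 and to two methyl carbons. C6 is a methylene end: one of its two hydrogens is the one it had in the alkyne, and the other is H3, which passes from B3.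

Reaction energies are differences between the separate, relaxed molecules of the two sides; electronic energies in the gas phase are used throughout; the geometries come from B3LYP-D3(BJ)/def2-SVP and stay the same at both levels. At B3LYP-D3(BJ)/def2-SVP this step's reaction energy is -50.6 kcal/mol; at B3LYP-D3(BJ)/def2-TZVP it is -46.5 kcal/mol, a shift of +4.1 kcal/mol. For this class (104 counted steps), the shift has its median at +4.4 kcal/mol; +4.0 kcal/mol to +5.3 kcal/mol holds eight of ten; among those counted, this step lies inside that span. With a further step of this class in hand, add 4.4 kcal/mol to the value at B3LYP-D3(BJ)/def2-SVP, and the result estimates its reaction energy at B3LYP-D3(BJ)/def2-TZVP; the margin is 0.9 kcal/mol, as far as that span reaches from the median; such a margin covers the move from one level to the other and says nothing of the error left at the second. For this step the rule yields -50.6 kcal/mol plus 4.4 kcal/mol, that is -46.2 kcal/mol; at B3LYP-D3(BJ)/def2-TZVP the calculation gives -46.5 kcal/mol, a gap of 0.3 kcal/mol, inside the margin.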